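The structures as drawn are `CC/[CH:1]=[N+:9](/C)[O-:4].CC(=O)N[CH:5]=[CH2:3]>>CC[C@@H:1]1[N:9](C)[O:4][C@H:5](NC(C)=O)[CH2:3]1`. In the first molecule on the left, C1 bears an ethyl group and a hydrogen and is double-bonded to N9. N9 carries a methyl group and a positive formal charge, and O4 on N9 carries a negative one. In the second molecule, C5 bears the nitrogen of the acetamido group and is double-bonded to the methylene end C3. On the right, C1-C3 and O4-C5 are new bonds. C1-N9 drops to a single bond, and C3-C5 drops to a single bond. The product is a saturated five-membered ring in which nitrogen and oxygen are neighbours. The step drawn here, read from left to right, is a 1,3-dipolar cycloaddition of a nitrone to an alkene. The saddle point between the two sides has the exo shape.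

The forecaster reasoned that the acetamido group would raise the highest occupied orbital of the alkene and lower the barrier. The forecaster reasoned that trading two pi bonds for two sigma bonds would make the step exothermic. The loss of nitrone conjugation and the weak oxygen-nitrogen single bond in the ring should temper that gain.

Here the level is ωB97M-V/def2-TZVP//B3LYP-D3(BJ)/def2-SVP in the gas phase, energies are told in electronic energy and a barrier is measured from the separated molecules, save where something else is named. The calculation gives a barrier of 14.1 kcal/mol above the separated molecules, in electronic energy at ωB97M-V/def2-TZVP//B3LYP-D3(BJ)/def2-SVP in the gas phase. The blind forecast of 14.0 kcal/mol for the barrier in electronic energy above the separated molecules at ωB97M-V/def2-TZVP//B3LYP-D3(BJ)/def2-SVP in the gas phase lies 0.1 kcal/mol under the calculated value and counts as a hit.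

The same saddle point carries other numbers in other kinds of energy. With the vibrational zero-point term comes a barrier of 15.7 kcal/mol above the separated molecules, in electronic energy with zero-point energy at ωB97M-V/def2-TZVP//B3LYP-D3(BJ)/def2-SVP in the gas phase. At B3LYP-D3(BJ)/def2-SVP in the gas phase, electronic energy with zero-point energy in place of electronic energy raises the barrier, counted from the separated molecules, by 1.6 kcal/mol. The enthalpy of activation is the enthalpy of the saddle point minus that of the separated molecules at the chosen temperature: electronic energy plus zero-point and thermal terms. Its value is a barrier of 15.0 kcal/mol above the separated molecules, in enthalpy at ωB97M-V/def2-TZVP//B3LYP-D3(BJ)/def2-SVP in the gas phase. At B3LYP-D3(BJ)/def2-SVP in the gas phase, enthalpy in place of electronic energy moves the barrier, counted from the separated molecules, by 0.9 kcal/mol: the two values count as about the same. The free energy comes next, with a barrier of 29.2 kcal/mol above the separated molecules, in free energy (harmonic, 1 atm) at ωB97M-V/def2-TZVP//B3LYP-D3(BJ)/def2-SVP in the gas phase. The treatment of the low modes turns that into a barrier of 29.7 kcal/mol above the separated molecules, in free energy (low modes after Grimme, 1 atm) at ωB97M-V/def2-TZVP//B3LYP-D3(BJ)/def2-SVP in the gas phase. A change of standard state leads to a barrier of 27.3 kcal/mol above the separated molecules, in free energy (harmonic, 1 M) at ωB97M-V/def2-TZVP//B3LYP-D3(BJ)/def2-SVP in the gas phase. That standard state with the low-mode treatment yields a barrier of 27.8 kcal/mol above the separated molecules, in free energy (low modes after Grimme, 1 M) at ωB97M-V/def2-TZVP//B3LYP-D3(BJ)/def2-SVP in the gas phase. At B3LYP-D3(BJ)/def2-SVP in the gas phase, free energy (harmonic, 1 M) in place of electronic energy raises the barrier, counted from the separated molecules, by 13.2 kcal/mol.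

The kind of energy is one choice, and the method is another. On the geometries optimised at B3LYP-D3(BJ)/def2-SVP, the saddle point's and those of the minima on both sides, the barrier in electronic energy above the separated molecules in the gas phase comes to 8.1 kcal/mol at B3LYP-D3(BJ)/def2-SVP, 16.9 kcal/mol at B3LYP/6-31G(d), 7.9 kcal/mol at B3LYP-D3(BJ)/6-31G(d), 7.2 kcal/mol at PBE0-D3(BJ)/def2-SVP and 14.1 kcal/mol at ωB97M-V/def2-TZVP. In electronic energy in the gas phase, the change from B3LYP-D3(BJ)/def2-SVP to B3LYP/6-31G(d)//B3LYP-D3(BJ)/def2-SVP raises the barrier, counted from the separated molecules, by 8.8 kcal/mol. Next, in electronic energy in the gas phase, the change from B3LYP-D3(BJ)/def2-SVP to B3LYP-D3(BJ)/6-31G(d)//B3LYP-D3(BJ)/def2-SVP moves the barrier, counted from the separated molecules, by 0.2 kcal/mol: the two values count as about the same. A third comparison remains: in electronic energy in the gas phase, the change from B3LYP-D3(BJ)/def2-SVP to PBE0-D3(BJ)/def2-SVP//B3LYP-D3(BJ)/def2-SVP moves the barrier, counted from the separated molecules, by 0.9 kcal/mol: the two values count as about the same.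

What remains is where the step leads. The step shows a reaction energy that comes to -34.4 kcal/mol between the separate, relaxed molecules of the two sides, in electronic energy at ωB97M-V/def2-TZVP//B3LYP-D3(BJ)/def2-SVP in the gas phase. The blind forecast of -30.0 kcal/mol for the reaction energy in electronic energy between the separate, relaxed molecules of the two sides at ωB97M-V/def2-TZVP//B3LYP-D3(BJ)/def2-SVP in the gas phase lies 4.4 kcal/mol over the calculated value. The path has a reaction energy that comes to -23.7 kcal/mol between the minima at the two ends of the path, in electronic energy at ωB97M-V/def2-TZVP//B3LYP-D3(BJ)/def2-SVP in the gas phase. The same path also has a reaction energy that comes to -16.2 kcal/mol between the minima at the two ends of the path, in electronic energy at B3LYP-D3(BJ)/def2-SVP in the gas phase.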